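A: Take the left side of `CO[C:1]1=[C:7](OC)[C@@H:3](COC(C)=O)[C:8]1=O>>CO[C:1](/[C:7](OC)=[CH:3]\COC(C)=O)=[C:8]=O`. It is a ring of four carbons. C1 and C7 share the ring double bond, and each of them carries a methoxy group. C3 holds a hydrogen and a methylene, and that methylene carries the oxygen of an acetate ester. C8 is the ring carbonyl carbon.

B: What stands next to C8 in the ring?

A: C1 with its methoxy group on one side, C3 with its hydrogen and its methylene on the other.

B: Then read me the changes off the two sides.

A: C8-C3 breaks, so the ring opens. C8-C1 rises to a double bond, and C7-C3 rises to a double bond. C1-C7 drops to a single bond. On the right side, C8 is bonded only to C1 and its oxygen, and C3 is a carbon of a double bond, with its hydrogen and its methylene still in place. Both methoxy groups stay where they were.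

As drawn, from left to right, this step is an electrocyclic ring opening of a cyclobutenone to a vinylketene.

B: Where do the structures come from?

A: The saddle point and the minima on both sides were optimised at B3LYP-D3(BJ)/def2-SVP. Every other level here is a single point on those geometries.

B: Three things are open, then. How high is the barrier at the geometry's own level? Which way does each of the other levels shift it, and by how much? And how far apart do the two sides of the reaction lie?

A: One convention before any number. Unless something else is named, an energy here is an electronic energy at B3LYP-D3(BJ)/def2-SVP in the gas phase, and a barrier is counted from the reactant at its lowest located minimum.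

B: Give me the shifts before the barriers.

A: In the calculation, set against B3LYP-D3(BJ)/def2-SVP, M06-2X/6-311+G(d,p)//B3LYP-D3(BJ)/def2-SVP raises the barrier, counted from the reactant at its lowest located minimum, by 3.3 kcal/mol, both in electronic energy in the gas phase.

B: The next level?

A: Here, set against B3LYP-D3(BJ)/def2-SVP, PBE0-D3(BJ)/def2-TZVP//B3LYP-D3(BJ)/def2-SVP raises the barrier, counted from the reactant at its lowest located minimum, by 2.4 kcal/mol, both in electronic energy in the gas phase.

B: And the remaining one?

A: For that level, set against B3LYP-D3(BJ)/def2-SVP, ωB97X-D/6-311+G(d,p)//B3LYP-D3(BJ)/def2-SVP raises the barrier, counted from the reactant at its lowest located minimum, by 4.5 kcal/mol, both in electronic energy in the gas phase.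

B: Now the barriers themselves, in the same order.

A: As computed, keeping the structures of the saddle point and of the minima on both sides as B3LYP-D3(BJ)/def2-SVP gave them, the barrier in electronic energy above the reactant at its lowest located minimum in the gas phase is 26.2 kcal/mol at B3LYP-D3(BJ)/def2-SVP, 29.5 kcal/mol at M06-2X/6-311+G(d,p), 28.7 kcal/mol at PBE0-D3(BJ)/def2-TZVP and 30.8 kcal/mol at ωB97X-D/6-311+G(d,p).

B: That leaves the two sides of the reaction. What comes out at the geometry's own level?

A: The calculation arrives at a reaction energy of 13.4 kcal/mol in electronic energy between the separate, relaxed molecules of the two sides at B3LYP-D3(BJ)/def2-SVP in the gas phase.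

B: And at the other levels, in the same order again?

A: The single points start with a reaction energy of 13.8 kcal/mol in electronic energy between the separate, relaxed molecules of the two sides at M06-2X/6-311+G(d,p)//B3LYP-D3(BJ)/def2-SVP in the gas phase. Next stands a reaction energy of 18.5 kcal/mol in electronic energy between the separate, relaxed molecules of the two sides at PBE0-D3(BJ)/def2-TZVP//B3LYP-D3(BJ)/def2-SVP in the gas phase. The third is a reaction energy of 17.3 kcal/mol in electronic energy between the separate, relaxed molecules of the two sides at ωB97X-D/6-311+G(d,p)//B3LYP-D3(BJ)/def2-SVP in the gas phase.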